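`CCO[C:9]1=[CH:8][CH:3]=[CH:5][C@@H:6]1[Si:4](C)(C)C>>CCO[C:9]1=[CH:6][C@@H:5]([Si:4](C)(C)C)[CH:3]=[CH:8]1`

`C[Si:4](C)(C)[C@H:6]1[CH:5]=[CH:3][CH:8]=[C:9]1c1ccco1>>C[Si:4](C)(C)[C@@H:5]1[CH:6]=[C:9](c2ccco2)[CH:8]=[CH:3]1`

Each of the two reactions drawn here, read from left to right, is a [1,5]-sigmatropic shift of a silyl group around a cyclopentadiene ring.

The two structures differ at a single position, the group on C9: an ethoxy group, bonded through its oxygen, in the ethoxy member, and a furan ring, bonded through one of its carbon atoms, in the 2-furyl member. Each reactant has a five-membered carbon ring that carries a trimethylsilyl group on its one saturated carbon. That carbon is C6, bonded in the ring to C5 and C9, and the double bonds of the ring are C8-C9 and C3-C5. The same bonds change in both members: Si4-C5 forms and Si4-C6 breaks. C6-C9 rises to a double bond, and C3-C8 rises to a double bond. C5-C3 drops to a single bond, and C8-C9 drops to a single bond. C9, the atom that bears the varied group, has no bond to silicon at either end of the reaction; it is the direct neighbour of C6, the atom that gives up silicon, and stands two bonds from C5, the atom that receives it. Each product is an isomer of its reactant, with the trimethylsilyl group on C5, now the saturated carbon of the ring, and with C6 between C5 and C9.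

A barrier means, for both members, the height above the reactant at its lowest located minimum; both kinds of energy are asked on one set of geometries, optimised at B3LYP-D3(BJ)/def2-SVP, with the harmonic frequencies from there; a gap is called only where it is larger than 1.0 kcal/mol; the barriers are told at B3LYP-D3(BJ)/def2-SVP, in the gas phase, all of them; a free energy here means 298.15 K and an ideal gas at 1 atm for every molecule.

The ethoxy member's barrier stands at 19.7 kcal/mol and the 2-furyl member's at 15.4 kcal/mol in electronic energy: the 2-furyl member has the lower one, by 4.3 kcal/mol.

The barriers in free energy are 20.3 kcal/mol for the ethoxy member and 16.0 kcal/mol for the 2-furyl member; between the two lies a gap of 4.3 kcal/mol, the 2-furyl member being the lower.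

From electronic energy to free energy the ethoxy member's barrier moves by +0.6 kcal/mol and the 2-furyl member's by +0.6 kcal/mol: taken as the 2-furyl member's barrier less the ethoxy member's, the gap is -4.3 kcal/mol before the change and after, no move to the tenth.

Among 132 counted pairs that 107 reactions of the class form, by size, the median move is 0.5 kcal/mol for a barrier and 0.3 kcal/mol for a gap, and eight gaps of ten move by 0.6 kcal/mol or less; the order that is called in electronic energy, in 98 pairs, stands in free energy in 93, is turned round in none and is too close to call in 5; this pair is among those counted.

Where a further pair of the class comes in, the estimate of the gap in free energy is the gap in electronic energy, to within 0.6 kcal/mol in eight cases of ten; a single barrier moves further, though by less than twice as much: 0.5 kcal/mol in the median against 0.3 kcal/mol; the 0.6 kcal/mol comes from the spread of the gaps' moves and holds nothing of the error of the harmonic treatment.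

The gap of this pair moves by 0.0 kcal/mol, which lies within the 0.6 kcal/mol of eight in ten; the 2-furyl member has the lower barrier in electronic energy and in free energy alike: the order holds.

How often such an estimate holds was counted on some computed cases of the class; for further cases it may hold less often.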